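`C[N+:2](=[CH2:7])[CH2-:1].c1csc([C:4]#[CH:5])c1`

Let us draw the ring on the board: five atoms, with C1, N2 and C7 from one partner and C4 and C5 from the other. The step as drawn is `C[N+:2](=[CH2:7])[CH2-:1].c1csc([C:4]#[CH:5])c1>>C[N:2]1[CH2:7][CH:5]=[C:4](c2cccs2)[CH2:1]1`. The step drawn here, read from left to right, is a 1,3-dipolar cycloaddition of an azomethine ylide to an alkyne.

Take the left side atom by atom. In `C[N+:2](=[CH2:7])[CH2-:1]` the nitrogen N2 carries a methyl group and the formal positive charge; it is double-bonded to the methylene carbon C7 and single-bonded to C1, and C1 holds the formal negative charge. In `c1csc([C:4]#[CH:5])c1` C4 and C5 share a triple bond; C4 bears the thiophene ring and C5 bears a hydrogen. Now the right side. In `C[N:2]1[CH2:7][CH:5]=[C:4](c2cccs2)[CH2:1]1` the new ring runs from N2 to C7, on to C5 and C4, then through C1 back to N2, and the formal charges are gone. C7 is joined to C5 and C1 is joined to C4, so two bonds form: C7-C5 and C1-C4. C7-N2 drops to a single bond. C5-C4 is triple on the left and double on the right, and the thiophene ring stays on C4 throughout.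

Before we ask the calculation anything, we fix our terms. The setting, unless another is named: electronic energy, B3LYP-D3(BJ)/def2-SVP, the gas phase, with a barrier measured from the complex of the two partners. Bond orders are Wiberg bond orders in the IAO basis.

Where does the transition state lie? The transition state is reached at 20% of the stretch of the path in which the bonds change. How high does it stand? The calculation gives a barrier of 2.3 kcal/mol at B3LYP-D3(BJ)/def2-SVP in the gas phase, in electronic energy, above the complex of the two partners. Beside it we write a barrier of 3.7 kcal/mol at ωB97M-V/def2-TZVP//B3LYP-D3(BJ)/def2-SVP in the gas phase, in electronic energy, above the complex of the two partners. How far have the forming bonds come at the transition state? Early or late is judged here by the bond orders: on average the two forming bonds have come 16% of their way at the transition state (early under 40%, late over 60%), which makes it early; the place on the way, in per cent of the stretch, is a second measure. The path has a single stage.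

Now we walk along that path from the left side of the board. The atoms to watch are C7 and C5 on one side of the ring and C1 and C4 on the other. 52% into the stretch of the path in which the bonds change, the electronic energy at B3LYP-D3(BJ)/def2-SVP in the gas phase stands at 9.9 kcal/mol below the complex of the two partners; C7-C5 is 1.99 Å long (bond order 0.67), C1-C4 is 2.29 Å long (0.46). We keep the same two pairs of atoms in view, C7 with C5 and C1 with C4, and move on towards the right of the board. 98% into that stretch the energy stands at -64.7 kcal/mol; C7-C5 is 1.55 Å long (bond order 0.99), C1-C4 is 1.60 Å long (0.93).

The path goes on beyond the point at 98% of that stretch: the energy there is still 15.7 kcal/mol above the minimum at the product end of the path. The step carries a reaction energy of -80.4 kcal/mol at B3LYP-D3(BJ)/def2-SVP in the gas phase, in electronic energy, between the minima at the two ends of the path.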